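`FC(F)(F)c1ccc([S@@:3]([CH2:7][CH3:5])=[O:4])cc1>>[CH2:5]=[CH2:7].FC(F)(F)c1ccc([S:3][OH:4])cc1`

`COc1ccc([S@:3]([CH2:7][CH3:5])=[O:4])cc1>>[CH2:5]=[CH2:7].COc1ccc([S:3][OH:4])cc1`

Taken from left to right as drawn, the one reaction is a sulfoxide syn elimination and so is the other.

Both reactions share one reacting core: the named atoms S3, O4, C5, C7 and H5 carry the same bonds in the trifluoromethyl member and in the methoxy member, on each side of the arrow. On the left-hand side of each stands one molecule, an aryl ethyl sulfoxide: S3 bears O4, the benzene ring and the ethyl group, whose C7 is bonded to S3 and whose terminal carbon C5 carries H5. On the right-hand side stand two molecules. One is ethene, made up of C5 and C7; the other holds the benzene ring with S3 on it, S3 bonded to O4, and O4 to the former H5. One new bond appears, H5-O4. Two bonds are gone, H5-C5 and C7-S3. C5-C7 rises to a double bond, and S3-O4 drops to a single bond. The one group that is changed is the ring substituent: trifluoromethyl in the trifluoromethyl member, methoxy in the methoxy member. On each side it stands on the ring carbon opposite the carbon that bears S3. It is on none of the atoms whose bonds change and next to none of them: the ring lies between it and S3.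

Neither the kind of energy nor the medium changes: each number is an electronic reaction energy in the gas phase; the structures of reactants and products were optimised once, at B3LYP-D3(BJ)/def2-SVP, and both levels use them; which member has the lower, that is the more negative, reaction energy is said only for differences above 1.0 kcal/mol; both reaction energies are defined alike: the difference between the separate, relaxed molecules of the two sides, with the left-hand side subtracted. At B3LYP/def2-SVP, 7.4 kcal/mol is computed as the reaction energy of the trifluoromethyl member, 9.5 kcal/mol as that of the methoxy member: the trifluoromethyl member is lower in reaction energy by 2.1 kcal/mol. At B3LYP-D3(BJ)/def2-SVP the trifluoromethyl member shows a reaction energy of 13.6 kcal/mol, the methoxy member one of 15.7 kcal/mol: a difference of 2.1 kcal/mol, and the trifluoromethyl member lies lower. Run the methoxy member's reaction forwards and the trifluoromethyl member's backwards, on paper: the energy of that exchange is the methoxy member's reaction energy less the trifluoromethyl member's. On going from B3LYP/def2-SVP to B3LYP-D3(BJ)/def2-SVP the reaction energy of the trifluoromethyl member shifts by +6.2 kcal/mol, the one of the methoxy member by +6.2 kcal/mol: the difference stays at +2.1 kcal/mol, the same to the tenth. From 69 reactions of this class 74 pairs were formed and counted: the median shift of a reaction energy is 7.0 kcal/mol in size, the median change of a difference 0.8 kcal/mol; eight in ten differences change by 1.4 kcal/mol or less; a lower member can be named at B3LYP/def2-SVP in 57 pairs: at B3LYP-D3(BJ)/def2-SVP the same member is lower in 42, the other in none, and the call is too close in 15; this pair is part of that count. For one more pair from the class, carry the difference at B3LYP/def2-SVP over unchanged; eight times out of ten the difference at B3LYP-D3(BJ)/def2-SVP lies within 1.4 kcal/mol of that; in 42 of the 57 ranked pairs the lower member stays the same; single reaction energies are shifted at least twice as much, 7.0 kcal/mol against 0.8 kcal/mol in the median; the accuracy of either level is not what these counts test. The rule holds exactly here: the difference is the same to the tenth at both settings; at B3LYP/def2-SVP as at B3LYP-D3(BJ)/def2-SVP, the lower reaction energy belongs to the trifluoromethyl member.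

How often such an estimate holds was counted on some computed cases of the class; for further cases it may hold less often.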